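The diene `CS(=O)(=O)[C:2]([CH:4]=[CH2:5])=[CH2:7]` carries a methylsulfonyl group on its inner carbon C2. C2 is bonded directly to the methylene end C7, while the other methylene end, C5, is joined to C2 through C4. Neither end bears a substituent. The aldehyde `CCOC[CH:9]=[O:1]` has an ethoxymethyl group on its carbonyl carbon C9, and C9 is double-bonded to O1. Each molecule offers two reacting ends, so two pairings are open.

The meta pairing runs as `CS(=O)(=O)[C:2]([CH:4]=[CH2:5])=[CH2:7].CCOC[CH:9]=[O:1]>>CCOC[C@H:9]1[CH2:7][C:2](S(C)(=O)=O)=[CH:4][CH2:5][O:1]1`. There C7-C9 and C5-O1 form. The para pairing runs as `CS(=O)(=O)[C:2]([CH:4]=[CH2:5])=[CH2:7].CCOC[CH:9]=[O:1]>>CCOC[C@@H:9]1[CH2:5][CH:4]=[C:2](S(C)(=O)=O)[CH2:7][O:1]1`. There C5-C9 and C7-O1 form. Both pairings close a six-membered ring that contains O1, and both leave the sulfonyl group on C2. In both, C2-C4 rises to a double bond and C2-C7, C4-C5 and C9-O1 drop to single bonds. Each pairing is reached by two paths, named endo and exo, with the same bonds forming on both.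

From the structures the forecaster reasoned that the sulfonyl group would draw density from the conjugated system unevenly. The forecaster mistakenly took C5 to be the carbon most depleted of electrons, with C7 keeping the larger share of the highest filled orbital, but a sulfonyl group on C2 makes C7 the electron-poor end. The forecaster reasoned that C9 would be the electrophilic end of the aldehyde and O1 its nucleophilic end. On the forecaster's view of the diene, that should pair C7 with C9 and O1 with C5. The forecaster expected that both meta transition states would lie below both para ones. The forecaster judged that endo would lie below exo in each pairing, since the ethoxymethyl chain should find contact near the sulfonyl group. The gap between the pairings should exceed the gap between endo and exo.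

Unless the sentence names something else, read every energy as electronic energy at ωB97M-V/def2-TZVP on geometries from B3LYP-D3(BJ)/def2-SVP in the gas phase and every barrier as measured from the separated molecules. On the order of the four barriers, the blind forecast that the barriers would rise in the order the endo meta path, the exo meta path, the endo para path and the exo para path does not hold: in rising order of the barrier in electronic energy above the separated molecules at ωB97M-V/def2-TZVP//B3LYP-D3(BJ)/def2-SVP in the gas phase: the endo para path, 18.7 kcal/mol; the endo meta path, 20.1 kcal/mol; the exo para path, 21.2 kcal/mol; the exo meta path, 25.0 kcal/mol.

What do the four saddle points look like? By bond order is meant the Wiberg bond order in the IAO basis, by charge the IAO charge, at B3LYP-D3(BJ)/def2-SVP. At every saddle point the reacting atoms form a ring of six atoms. The meta paths come first, with C7-C9 and C5-O1 as the bonds to follow. The two forming bonds have made 41% of their change in bond order on average at the transition state of the exo meta path, alongside a synchronicity of 0.91 at the transition state of the exo meta path. The two forming bonds have made 43% of their change in bond order on average at the transition state of the endo meta path, alongside a synchronicity of 0.96 at the transition state of the endo meta path.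

The para paths have C5-C9 and C7-O1 as the bonds to follow. The two forming bonds have made 42% of their change in bond order on average at the transition state of the endo para path, alongside a synchronicity of 0.98 at the transition state of the endo para path. C7-O1 and C5-C9 are about equally far along at the transition state of the endo para path. The two forming bonds have made 42% of their change in bond order on average at the transition state of the exo para path, alongside a synchronicity of 0.94 at the transition state of the exo para path. The transition state is central in all four paths.

Comparing the two endo paths, the endo para path is favoured over the endo meta path, of the paths computed. In numbers, the barrier in electronic energy above the separated molecules at ωB97M-V/def2-TZVP//B3LYP-D3(BJ)/def2-SVP in the gas phase of the endo para path lies 1.4 kcal/mol below that of the endo meta path. Against the exo para path, the barrier in electronic energy above the separated molecules at ωB97M-V/def2-TZVP//B3LYP-D3(BJ)/def2-SVP in the gas phase of the endo para path lies 2.5 kcal/mol below that of the exo para path. Against the exo meta path, the barrier in electronic energy above the separated molecules at ωB97M-V/def2-TZVP//B3LYP-D3(BJ)/def2-SVP in the gas phase of the endo para path lies 6.3 kcal/mol below that of the exo meta path.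

The atoms of the former carbonyl group can be set side by side across the series. The exo meta path shows a charge of -0.43 e on O1 at the transition state of the exo meta path beside a charge of 0.16 e on C9. The endo meta path shows a charge of -0.42 e on O1 at the transition state of the endo meta path beside a charge of 0.17 e on C9. The endo para path shows a charge of -0.41 e on O1 at the transition state of the endo para path beside a charge of 0.19 e on C9. The exo para path shows a charge of -0.44 e on O1 at the transition state of the exo para path beside a charge of 0.15 e on C9.

For the finished rings, in rising order of the reaction energy in electronic energy between the separate, relaxed molecules of the two sides at ωB97M-V/def2-TZVP//B3LYP-D3(BJ)/def2-SVP in the gas phase: the endo para path, -31.8 kcal/mol, and the exo para path, -31.8 kcal/mol, and the endo meta path, -31.7 kcal/mol, and the exo meta path, -31.7 kcal/mol, about the same.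

A second set of barriers comes from the functional used for the geometries. The meta paths have a 17.1 kcal/mol barrier in electronic energy above the separated molecules at B3LYP-D3(BJ)/def2-SVP in the gas phase on the exo meta path and an 11.2 kcal/mol barrier in electronic energy above the separated molecules at B3LYP-D3(BJ)/def2-SVP in the gas phase on the endo meta path. The para paths have an 11.1 kcal/mol barrier in electronic energy above the separated molecules at B3LYP-D3(BJ)/def2-SVP in the gas phase on the endo para path and a 14.4 kcal/mol barrier in electronic energy above the separated molecules at B3LYP-D3(BJ)/def2-SVP in the gas phase on the exo para path.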